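Begin at the reactant end of the path, before any bond has started to change. What do you have in front of you? Two separate molecules, drawn here with the labels you will need: `Fc1c(F)c(F)c([C:7]#[N+:2][S-:4])c(F)c1F.CS[C:1]#[C:5]C>>CS[c:1]1[c:7](-c2c(F)c(F)c(F)c(F)c2F)[n:2][s:4][c:5]1C`. The step drawn here, read from left to right, is a 1,3-dipolar cycloaddition of a nitrile sulfide to an alkyne.

Take the left-hand molecule. A benzene ring carrying five fluorine atoms holds C7 on its sixth carbon, and C7 is triply bonded to N2, which carries a formal positive charge. N2 is bonded to S4, which carries a formal negative charge. The atoms that will react in this molecule are therefore C7 and S4, at the two ends of a chain of three atoms, with N2 between them.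

Now the right-hand molecule. What is it? An alkyne, with C1 and C5 as its triply bonded carbons. C1 bears a methylthio group, attached through its sulfur atom, and C5 bears a methyl group. Neither alkyne carbon carries a hydrogen atom, and neither does C7, whose substituent is the fluorinated ring.

Which bonds have to change? Two bonds form. C7 joins C1 in a new bond, and S4 joins C5 in a new bond. No bond breaks in this step, and the nitrogen-sulfur link stays in place. What becomes of the two triple bonds? C7-N2 is drawn triple on the left and as a bond of the new ring on the right, and the same goes for C1-C5.

So a ring closes, and you can walk round it on the right-hand side. It has five members. Start at S4 and go to C5, which keeps its methyl group. Then comes C1, which keeps its methylthio group, and then C7, which keeps the fluorinated ring. From there you reach N2 and return to S4. Three neighbouring ring carbons each bear a group, and the nitrogen and sulfur atoms of the ring bear none. Those are the structures at the two ends of the path.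

At B3LYP-D3(BJ)/def2-SVP in the gas phase: electronic energies, counted from the complex of the two partners; a bond's progress is the share made of its change in Wiberg bond order between the path's two ends. The barrier comes to 18.6 kcal/mol, the reaction energy to -67.2 kcal/mol. The saddle point in numbers: C7-C1 2.34 Å (bond order 0.21) and S4-C5 2.71 Å (bond order 0.23). On the mean the two forming bonds have come 19% of their way at the saddle point; the 205 steps of its class computed alike show a median of 18%, eight of ten between 16% and 20%: this step lies at the upper edge of that span, within a point of its end. Of these steps the half with a reaction energy of -75.4 kcal/mol or under has its saddle points at a median of 17%, the other half at 19%: in this class the bonds have come less far at the saddle points of the more downhill steps; this step is of the less downhill half. Beside two other classes computed alike, from the most downhill on, each with its median reaction energy and the median of how far the bonds have come at its saddle points: this step's own class, 205 steps: -75.4 kcal/mol, 18%; 174 steps of the kind a 6 pi electrocyclic ring closure: -22.7 kcal/mol, 40%; 32 steps of the kind a [2+2] cycloreversion of a cyclobutanone to a ketene and an alkene: +22.7 kcal/mol, 52%. A next step of this step's class has 2 points to allow for around the class's median: eight of ten or more of its steps keep within that; less far the more downhill that next step is. B3LYP-D3(BJ)/def2-SVP puts this step's reaction energy too high: on the same geometries ωB97M-V/def2-TZVP gives -79.5 kcal/mol. At ωB97M-V/def2-TZVP the median reaction energy for this step's class would be about -83 kcal/mol in place of -75.4 kcal/mol.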